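On the board we have `CC[n:3]1[n:2][c:7](-c2cccc(Cl)c2)[o:8][c:5]1=O>>CC[N-:3][N+:2]#[C:7]c1cccc(Cl)c1.O=[C:5]=[O:8]`. Seeing this, the forecaster thought the five-membered ring would fall apart into carbon dioxide and a reactive, high-energy dipole. The step drawn here, read from left to right, is a loss of carbon dioxide from a 1,3,4-oxadiazol-2(3H)-one to a nitrile imine.

Let us read the drawing slowly, as anyone at this board can. The ring has five atoms: N3, N2, C7, O8 and C5. The ethyl group stands on N3, the chlorophenyl group with its meta chlorine stands on C7, and C5 carries the exocyclic oxygen. Two ring bonds break, C7-O8 and N3-C5, and no new bond forms between the fragments. On the right we see C5 and O8 leave as carbon dioxide, while N2 and C7 end up joined by a triple bond and N3 carries the formal negative charge.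

Now we follow the reasoning from these structures toward a barrier. The forecaster reasoned that an unstable dipole among the products would make the step strongly uphill. The forecaster concluded that the transition state should resemble the products, with both breaking bonds well stretched. The forecaster expected C7-O8 to be stretched further than N3-C5, since loss of O8 should let C7 become linear and the triple bond to N2 develop. The nitrogen-carbon bond should lag slightly, in the forecaster's view. The forecaster argued that both ring bonds had partial double-bond character, so considerable energy would be needed before the fragments could separate. It reasoned that this loss of carbon dioxide should need forcing conditions. The forecaster guessed a barrier from that, and it expected a late transition state.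

With those expectations on the left of the board, we turn to the calculation and begin with geometry. The optimised ring starts with a C7-O8 distance of 1.36 Å at the reactant end of the path and an N3-C5 distance of 1.37 Å. Then we mark the carbon-oxygen bond where the ring opens, and the computed structure has a C7-O8 distance of 2.47 Å at the transition state. The forecast of 2.05 Å for C7-O8 was 0.42 Å too short. The nitrogen-carbon bond is the next to write up, and here we read an N3-C5 distance of 1.66 Å. The forecast of 1.85 Å for N3-C5 was 0.19 Å too long.

Distances give us one ruler, so let us add a second. For what comes now, the bond orders are of Wiberg's kind, in the IAO basis and the charges are IAO charges, at B3LYP-D3(BJ)/def2-SVP. The two breaking bonds stand at C7-O8 with a bond order of 0.12 at the transition state and N3-C5 with a bond order of 0.62. The bonds that stay inside the fragments carry C7-N2 with a bond order of 2.22, N2-N3 with a bond order of 1.26 and C5-O8 with a bond order of 1.58. On the atom O8, which ends up in carbon dioxide, the calculation sets a charge of -0.31 e on O8 at the reactant end of the path beside a charge of -0.53 e on O8 at the transition state.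

How far has each bond come? C7-O8 has made 89% of its change in bond order, and N3-C5 has made 47% of its change in bond order. On average the two breaking bonds stand at 68% of their change in bond order, alongside a synchronicity of 0.69 at the transition state. The path runs in one stage. The blind forecast that the transition state would be late holds: this is a late transition state.

That leaves the energy, the last thing on the board. Unless something else is named, an energy here is an electronic energy with zero-point energy at ωB97M-V/def2-TZVP on geometries from B3LYP-D3(BJ)/def2-SVP in the gas phase, and a barrier is counted from the reactant at its lowest located minimum. The balance of the step comes to a reaction energy of 49.5 kcal/mol in electronic energy with zero-point energy between the separate, relaxed molecules of the two sides at ωB97M-V/def2-TZVP//B3LYP-D3(BJ)/def2-SVP in the gas phase. The climb itself comes out as a 58.2 kcal/mol barrier in electronic energy with zero-point energy above the reactant at its lowest located minimum at ωB97M-V/def2-TZVP//B3LYP-D3(BJ)/def2-SVP in the gas phase. The blind forecast of 40.0 kcal/mol for the barrier in electronic energy with zero-point energy above the reactant at its lowest located minimum at ωB97M-V/def2-TZVP//B3LYP-D3(BJ)/def2-SVP in the gas phase was 18.2 kcal/mol too low.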